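Which bonds have to be made and which broken in `[CH:6]#[N+:4][O-:7].CC[C:8]#[C:3]C(=O)OC>>CC[c:8]1[cH:6][n:4][o:7][c:3]1C(=O)OC`, and what stands at each atom that takes part?

Two bonds have to be made, C6-C8 and O7-C3, and no two atoms bonded on the left come apart on the right. The step drawn here, read from left to right, is a 1,3-dipolar cycloaddition of a nitrile oxide to an alkyne.

The left side holds two molecules. The nitrile oxide is a chain of three heavy atoms, C6, N4 and O7: C6 carries one hydrogen and a triple bond to N4, N4 carries the formal plus charge, and O7, at the other end, carries the formal minus charge. The alkyne has its triple bond between C8 and C3; an ethyl group sits on C8, and the methyl ester group sits on C3, attached through its carbonyl carbon. The right side holds one neutral molecule, an isoxazole, whose ring has five atoms: three carbons, one nitrogen and one oxygen. The new bond C6-C8 joins the carbon of the nitrile oxide to the ethyl-bearing carbon of the alkyne, and the new bond O7-C3 joins the oxygen to the ester-bearing carbon. C6-N4 and C8-C3, each triple on the left, are drawn as ring bonds on the right.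

Electronic energies in the gas phase are used throughout; only the level of the energy changes: the geometries are those of B3LYP-D3(BJ)/def2-SVP; by reaction energy is meant the difference between the separate, relaxed molecules of the two sides. For this step the calculation gives a reaction energy of -80.6 kcal/mol at M06-2X/def2-TZVP and of -84.6 kcal/mol at ωB97M-V/def2-TZVP; that is a shift of -4.0 kcal/mol. For this class (231 counted steps), the median shift is -4.8 kcal/mol, with eight of ten between -5.4 kcal/mol and -3.9 kcal/mol; among those counted, this step lies inside that span. With a further step of this class in hand, take 4.8 kcal/mol off its reaction energy at M06-2X/def2-TZVP to estimate the one at ωB97M-V/def2-TZVP, allowing 0.9 kcal/mol, as far as that span reaches from the median; it is the shift's spread that the margin measures: how near either level comes to the true value is another matter. This step by the rule: -80.6 kcal/mol less 4.8 kcal/mol comes to -85.4 kcal/mol; the value computed at ωB97M-V/def2-TZVP is -84.6 kcal/mol; 0.8 kcal/mol apart, inside the margin.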